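The diene `C/[CH:2]=[CH:7]/[CH:1]=[CH:9]/Cl` carries a methyl group on C2 and a chlorine on C9. The aldehyde `FC(F)[CH:4]=[O:5]` carries a difluoromethyl group on C4, and the aldehyde `Clc1ccccc1[CH:4]=[O:5]` carries a 2-chlorophenyl group on that carbon. The group on C4 is the one change, and it stands on an atom that gains a bond.

The reaction as drawn for the difluoromethyl member is `C/[CH:2]=[CH:7]/[CH:1]=[CH:9]/Cl.FC(F)[CH:4]=[O:5]>>C[C@H:2]1[CH:7]=[CH:1][C@@H:9](Cl)[O:5][C@H:4]1C(F)F`. Two bonds form, C2-C4 and C9-O5, and a ring of six atoms closes. C4-O5 drops to a single bond, as do C2-C7 and C1-C9, while C7-C1 rises to a double bond.

What should the change on C4 do to the barrier? The forecaster reasoned that the difluoromethyl group would pull electron density from C4 by induction. It expected the carbonyl carbon to be strongly open to attack. It judged that group to be compact. The forecaster argued that the ring of the 2-chlorophenyl group would conjugate with the carbonyl and stabilise the aldehyde. It expected part of that conjugation to be lost as C4 pyramidalised. It thought the ortho chlorine would put the ring in the way of the diene. It reasoned that the ring's pull on electron density would not make up for these costs. The forecaster concluded that the difluoromethyl member would have the lower barrier and guessed a size for the gap.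

Energies are given in electronic energy at ωB97M-V/def2-TZVP//B3LYP-D3(BJ)/def2-SVP in the gas phase and a barrier is counted from the separated molecules, unless something else is named. The blind forecast that the difluoromethyl member would have the lower barrier holds: the barrier in electronic energy above the separated molecules at ωB97M-V/def2-TZVP//B3LYP-D3(BJ)/def2-SVP in the gas phase for the 2-chlorophenyl member, 23.8 kcal/mol, is higher than that for the difluoromethyl member, 19.5 kcal/mol. The blind forecast of 3.0 kcal/mol for the gap by which the difluoromethyl member would lie below the other, both barriers taken in electronic energy above the separated molecules at ωB97M-V/def2-TZVP//B3LYP-D3(BJ)/def2-SVP in the gas phase, came out 1.3 kcal/mol too small, which counts as a hit. In the calculation, the barrier in electronic energy above the separated molecules at ωB97M-V/def2-TZVP//B3LYP-D3(BJ)/def2-SVP in the gas phase of the 2-chlorophenyl member lies 4.3 kcal/mol above that of the difluoromethyl member. The level of the geometries offers a second reading of these barriers, and there the barrier in electronic energy above the separated molecules at B3LYP-D3(BJ)/def2-SVP in the gas phase for the difluoromethyl member, 13.2 kcal/mol, is lower than that for the 2-chlorophenyl member, 18.9 kcal/mol.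

What do the two transition states look like, bond by bond? By bond order is meant the Wiberg bond order in the IAO basis, by charge the IAO charge, at B3LYP-D3(BJ)/def2-SVP. The group stands on C4, and the bond to ask about next is C2-C4. The two members are about the same in the share of its change in bond order that C2-C4 has made, the charge on C2 and the charge on C4, all at the transition state.

The other forming bond is C9-O5. The share of its change in bond order that C9-O5 has made at the transition state of the 2-chlorophenyl member, 40%, is larger than that at the transition state of the difluoromethyl member, 28%. C2-C4 is further along than C9-O5 at the transition state of the difluoromethyl member.

How is charge placed at the two ends of C9-O5? On the oxygen end, the charge on O5 at the transition state of the 2-chlorophenyl member, -0.44 e, is more positive than that at the transition state of the difluoromethyl member, -0.47 e. At the carbon end the calculation has -0.02 e on C9 at the transition state of the difluoromethyl member and 0.00 e on C9 at the transition state of the 2-chlorophenyl member.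

Where does each step end? Each product holds the closed ring with its group on C4, and the reaction energy in electronic energy between the separate, relaxed molecules of the two sides at ωB97M-V/def2-TZVP//B3LYP-D3(BJ)/def2-SVP in the gas phase for the difluoromethyl member, -32.3 kcal/mol, is lower than that for the 2-chlorophenyl member, -24.3 kcal/mol.

Does the share of its change that C9-O5 has made go along with the barrier in this pair?

In this pair the lower barrier in electronic energy above the separated molecules at ωB97M-V/def2-TZVP//B3LYP-D3(BJ)/def2-SVP in the gas phase goes with the smaller share of its change in bond order that C9-O5 has made at the transition state.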